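`COC(=O)[C:1]1=[C:5](C(OC)OC)[N:7](C)[C:8](=[O:10])[C:9]1=[O:4]`

Let us start with the ring on the board, which holds five atoms: C1, C5, N7, C8 and C9. C1 carries the ester group and C5 carries the dimethoxymethyl group, and a double bond joins these two carbons. N7 carries a methyl group. C8 and C9 are neighbouring carbonyl carbons, with O10 on C8 and O4 on C9, and C8 is the ring atom bonded to N7.

We write the step out in full: `COC(=O)[C:1]1=[C:5](C(OC)OC)[N:7](C)[C:8](=[O:10])[C:9]1=[O:4]>>COC(=O)[C:1](/[C:5](C(OC)OC)=[N:7]/C)=[C:9]=[O:4].[C-:8]#[O+:10]`

The step drawn here, read from left to right, is a loss of carbon monoxide from a pyrrole-2,3-dione to an imidoylketene.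

Now we read the bonds off the two sides. N7-C8 breaks and C8-C9 breaks. Both of these bonds end at C8, so C8 leaves the ring with O10 as a small molecule of its own. What stays behind is an open chain. In that chain N7-C5 rises to a double bond, C1-C5 drops to a single bond, and C9-C1 rises to a double bond, while in the carbon monoxide C8-O10 rises to a triple bond.

We have one set of structures for all of this: the saddle point and the minima on both sides are optimised at B3LYP-D3(BJ)/def2-SVP. Every other level on our board is a single point on those structures. So we have three questions. How high is the saddle point at the geometry's own level? What do the other levels give for it? And how far from the first number does each of the others lie?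

One convention for everything that comes: unless something else is named, an energy here is an electronic energy at B3LYP-D3(BJ)/def2-SVP in the gas phase, and a barrier is counted from the reactant at its lowest located minimum.

For the loss of carbon monoxide, our starting number is a 48.8 kcal/mol barrier in electronic energy above the reactant at its lowest located minimum at B3LYP-D3(BJ)/def2-SVP in the gas phase. The first single point gives a 45.5 kcal/mol barrier in electronic energy above the reactant at its lowest located minimum at ωB97M-V/def2-TZVP//B3LYP-D3(BJ)/def2-SVP in the gas phase. Next on the board we write a 49.8 kcal/mol barrier in electronic energy above the reactant at its lowest located minimum at ωB97X-D/6-311+G(d,p)//B3LYP-D3(BJ)/def2-SVP in the gas phase. The remaining single point carries a 49.7 kcal/mol barrier in electronic energy above the reactant at its lowest located minimum at ωB97X-D/def2-TZVP//B3LYP-D3(BJ)/def2-SVP in the gas phase.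

Now we turn to the far end of the path, with the open chain and carbon monoxide apart from each other. Where do they lie? We start with a reaction energy in electronic energy between the separate, relaxed molecules of the two sides at B3LYP-D3(BJ)/def2-SVP in the gas phase that comes to 43.2 kcal/mol. Beside it we put a reaction energy in electronic energy between the separate, relaxed molecules of the two sides at ωB97M-V/def2-TZVP//B3LYP-D3(BJ)/def2-SVP in the gas phase that comes to 32.4 kcal/mol. The next entry is a reaction energy in electronic energy between the separate, relaxed molecules of the two sides at ωB97X-D/6-311+G(d,p)//B3LYP-D3(BJ)/def2-SVP in the gas phase that comes to 36.9 kcal/mol. Then we add a reaction energy in electronic energy between the separate, relaxed molecules of the two sides at ωB97X-D/def2-TZVP//B3LYP-D3(BJ)/def2-SVP in the gas phase that comes to 36.2 kcal/mol.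

Back at the saddle point, we take the same three single points in the same sequence and set each against the geometry's own level. For the first, going from B3LYP-D3(BJ)/def2-SVP to ωB97M-V/def2-TZVP//B3LYP-D3(BJ)/def2-SVP, in electronic energy in the gas phase, lowers the barrier, counted from the reactant at its lowest located minimum, by 3.3 kcal/mol. For the second, going from B3LYP-D3(BJ)/def2-SVP to ωB97X-D/6-311+G(d,p)//B3LYP-D3(BJ)/def2-SVP, in electronic energy in the gas phase, moves the barrier, counted from the reactant at its lowest located minimum, by 1.0 kcal/mol, which counts as about the same. And for the third, going from B3LYP-D3(BJ)/def2-SVP to ωB97X-D/def2-TZVP//B3LYP-D3(BJ)/def2-SVP, in electronic energy in the gas phase, moves the barrier, counted from the reactant at its lowest located minimum, by 0.9 kcal/mol, which counts as about the same.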